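Question: for the rearrangement `C/[CH:7]=[C:1](/N)[CH2:2][C:5](N)=O>>C[C@H:7]([C:5](N)=O)[C:1](N)=[CH2:2]`, what could be foretold from the structures alone about the transition state and its barrier, and what does the calculation give?

The forecaster could see the two drawn structures, the list of bonds that change, the level and the medium. It could see no number of the calculation. The reactant is `C/[CH:7]=[C:1](/N)[CH2:2][C:5](N)=O` and the product is `[CH2:2]=[C:1](N)[C@H:7](C)[C:5](N)=O`, a single molecule on each side. In the reactant the amide carbon C5 is bonded to the methylene carbon C2. In the product C5 is bonded to C7, the carbon that bears the methyl group. Thus C5-C7 forms and C2-C5 breaks. Between the two pictures C1-C7 drops to a single bond and C2-C1 rises to a double bond. The amino group stays on C1 throughout. The reacting atoms C5, C7, C1 and C2 make up a ring of four atoms at the saddle point.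

The forecaster reasoned that C5 would sit over the three-carbon unit and be partly bonded to both of its ends. It reasoned that a carbon shift through so small a ring should cost much energy. The forecaster thought that the amino group on C1 and the amide carbonyl on C5 would spread charge between the fragments, and it thought that this would take something off the barrier. It expected that help to be limited with no solvent around. The forecaster judged reactant and product to be close in energy, so it expected a central transition state with both partial bonds long. It expected the forming bond to be the slightly longer one, since the forecaster thought the methyl-bearing C7 harder to reach.

Now the geometry. The calculation places C5-C7 at 1.76 Å and C2-C5 at 1.75 Å at the transition state. For what follows, the bond orders are of Wiberg's kind, in the IAO basis and the charges are IAO charges, at B3LYP-D3(BJ)/def2-SVP on the data set's geometries. The calculation gives a C5-C7 bond order of 0.65 at the transition state and a C2-C5 bond order of 0.68. Along the carbon backbone it gives a C2-C1 bond order of 1.12 and a C1-C7 bond order of 1.10. On how far each has come: C5-C7 stands at 71% of its change in bond order, and C2-C5 stands at 29% of its change in bond order. On the pair as a whole: the two forming and breaking bonds have made 50% of their change in bond order on average. The charges at the migrating carbon and at the two ends are a charge of 0.41 e on C5, a charge of -0.37 e on C2 and a charge of -0.21 e on C7.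

Next the energies, with their convention: energies are given in electronic energy at B3LYP-D3/TZVP in the gas phase, unless something else is named, and a barrier is counted from the reactant as the data set optimised it on its own. The RGD1 data set reports no path followed from this saddle point at a DFT level; it assigned the saddle point to this reaction with a trained classifier; the energies, at B3LYP-D3/TZVP, are the set's own, and the bond orders and charges are ours, at B3LYP-D3(BJ)/def2-SVP on the set's geometries. The calculation gives a barrier of 66.7 kcal/mol in electronic energy at B3LYP-D3/TZVP in the gas phase (above the reactant as the data set optimised it on its own). Between the two sides it gives a -0.7 kcal/mol reaction energy in electronic energy at B3LYP-D3/TZVP in the gas phase (between the molecules of the two sides, each as the data set optimised it on its own). For the back reaction it gives a reverse barrier in electronic energy at B3LYP-D3/TZVP in the gas phase (above the product as the data set optimised it on its own) that comes to 67.4 kcal/mol.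

The verdicts come item by item. On the position of the transition state: the blind forecast that the transition state would be central holds: the transition state is central. On the forming bond: the blind forecast of 2.26 Å for C5-C7 at the transition state came out 0.50 Å too long. On the breaking bond: the forecast of 2.18 Å for C2-C5 came out 0.43 Å too long. On the barrier: the blind forecast of 41.0 kcal/mol for the barrier in electronic energy at B3LYP-D3/TZVP in the gas phase (above the reactant as the data set optimised it on its own) came out 25.7 kcal/mol too low.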